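`C=C[C:5]#[N+:2][O-:8].C[C:7](c1ncco1)=[O:3]`

Bonds to make: C5-O3 and O8-C7, the two new bonds in `C=C[C:5]#[N+:2][O-:8].C[C:7](c1ncco1)=[O:3]>>C=C[C:5]1=[N:2][O:8][C@@:7](C)(c2ncco2)[O:3]1`. Bonds that lose order as drawn: C5-N2, a triple bond that ends as a double bond, and O3-C7, which drops to a single bond. As drawn, from left to right, this step is a 1,3-dipolar cycloaddition of a nitrile oxide to a carbonyl group.

Now the molecules, so I can find this again later. The nitrile oxide is `C=C[C:5]#[N+:2][O-:8]`. Its reacting chain is C5, N2, O8: C5 is triple-bonded to N2, N2 carries the positive formal charge, and O8, attached to N2, carries the negative one. Beyond that chain, C5 bears a vinyl group, and the vinyl double bond appears unchanged on both sides of the equation. N2-O8 is drawn as a single bond on both sides.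

The carbonyl partner is `C[C:7](=[O:3])c1ncco1`, a ketone. C7 is double-bonded to O3 and also bears a methyl group and an oxazole ring. The ring is attached through its carbon that stands between the ring nitrogen and the ring oxygen. Neither the methyl group nor the oxazole ring has a bond on the list of changes.

Pairing to remember: the carbon end of the nitrile oxide goes to the carbonyl oxygen, and the oxygen end goes to the carbonyl carbon. What is new in `C=C[C:5]1=[N:2][O:8][C@@:7](C)(c2ncco2)[O:3]1` is a neutral five-membered ring of C5, N2, O8, C7 and O3. C5 keeps its vinyl group and now bears O3, and C7 is a stereocentre as drawn, with O3, O8, the methyl group and the oxazole ring.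

On geometries from B3LYP-D3(BJ)/def2-SVP throughout: electronic energies in the gas phase, with barriers from the separated molecules. This step's barrier is 14.2 kcal/mol at B3LYP/def2-SVP and 8.1 kcal/mol at B3LYP-D3(BJ)/def2-SVP: it moves by -6.1 kcal/mol. Over 53 steps of the class, computed alike, that change has a median of -5.5 kcal/mol; its middle eight tenths run from -6.6 kcal/mol to -4.8 kcal/mol: this step lies inside that span. In eight of ten or more of these steps the class's median, added to the barrier at B3LYP/def2-SVP, gave the barrier at B3LYP-D3(BJ)/def2-SVP to within 1.1 kcal/mol: on a next step of the class computed alike allow for that much. This step's own sum, 8.7 kcal/mol, misses its barrier at B3LYP-D3(BJ)/def2-SVP by 0.6 kcal/mol: within the allowance; with nothing added the two barriers lie 6.1 kcal/mol apart; this step is one of the 53 steps counted.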